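`C[C@H]1[C@H](C(F)(F)F)[C@@H:6]2[N:4]=[N:5][C@@:1]1(C)[N:9]=[N:7]2`

The bridgehead carbon C1 carries a methyl group, and the ring carbon next to it carries a second methyl group. The other bridgehead carbon, C6, carries a hydrogen atom, and its ring neighbour carries the trifluoromethyl group. Three two-atom bridges join C1 and C6: the nitrogen pair N4 and N5, the nitrogen pair N7 and N9, and the pair of substituted carbons. Each nitrogen pair is drawn with a double bond between its two atoms. C1 is bonded to N5 and N9, and C6 is bonded to N4 and N7.

The step as drawn is `C[C@H]1[C@H](C(F)(F)F)[C@@H:6]2[N:4]=[N:5][C@@:1]1(C)[N:9]=[N:7]2>>C[C@H]1[C@H](C(F)(F)F)[CH:6]=[N:4][N:5]=[C:1]1C.[N:7]#[N:9]`.

As drawn, from left to right, this step is a retro-Diels-Alder loss of dinitrogen from the bicyclic adduct of an azine and an alkene.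

Two bonds break, C1-N9 and N7-C6. The pair N7 and N9 leaves as dinitrogen, and N9-N7 rises to a triple bond. In the ring that stays behind, C1-N5 rises to a double bond, C6-N4 rises to a double bond, and N4-N5 drops to a single bond. The ring of the drawn product has six atoms. C1 keeps its methyl group and C6 keeps its hydrogen atom. The trifluoromethyl group and the neighbouring methyl group stand on carbons outside the set of changing bonds.

From these structures one would expect a strong pull toward the products. The forecaster reasoned that a cage with two weak carbon-nitrogen single bonds would give way to a flat conjugated ring and a very stable small molecule, though it was mistaken about the ring, which is puckered at its saturated carbons and conjugated only in its diazadiene part. With so large a driving force the saddle point should come early and look like the reactant. The barrier was thought to be held down by that same pull. The two breaking bonds should differ. The forecaster reasoned that partial radical or cationic character would sit better on the fully substituted C1 than on the methine C6. The forecaster argued that the trifluoromethyl group beside C6 would discourage early weakening at that centre. C1-N9 was thought to stretch ahead of N7-C6 for both reasons. Even so the breaking of both bonds should remain one connected event. The forecaster pictured the second bond going on the same slope once the first was largely broken, with no intermediate between them. It concluded that the path would have a single transition state and a single stage.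

The calculation now takes over, and the path can be followed from the reactant end to the product end. What follows is electronic energy at B3LYP-D3(BJ)/def2-SVP in the gas phase wherever nothing else is named, with each barrier counted from the minimum at the reactant end of the path. Throughout, by bond order is meant the Wiberg bond order in the IAO basis.

On the climb the atoms to watch are the two bridgeheads and their bonds to the leaving nitrogen pair. How far have these bonds stretched on the way up? At 25% of the stretch of the path in which the bonds change the electronic energy at B3LYP-D3(BJ)/def2-SVP in the gas phase is 9.1 kcal/mol above the minimum at the reactant end of the path, with C1-N9 at 1.78 Å (bond order 0.61), N7-C6 at 1.77 Å (0.63).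

Where along this stretch does the maximum of energy fall? The transition state lies at 29% of the stretch of the path in which the bonds change. As for its place in the reaction, the blind forecast that the transition state would be early does not hold: judged by how far the bond changes have come, the transition state is central.

How high is that saddle? The calculation puts it at a barrier of 9.4 kcal/mol in electronic energy above the minimum at the reactant end of the path at B3LYP-D3(BJ)/def2-SVP in the gas phase. Beside that value stands a barrier of 12.1 kcal/mol in electronic energy above the minimum at the reactant end of the path at ωB97M-V/def2-TZVP//B3LYP-D3(BJ)/def2-SVP in the gas phase. The blind forecast of 18.0 kcal/mol for the barrier in electronic energy above the minimum at the reactant end of the path at B3LYP-D3(BJ)/def2-SVP in the gas phase was 8.6 kcal/mol too high.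

Do the two breaking bonds change one after the other? The blind forecast that C1-N9 would change before N7-C6 along the path does not hold: along the path C1-N9 and N7-C6 change together. The midpoints of their two changes are the next thing to look at. C1-N9 reaches half of its change at 34% of the stretch of the path in which the bonds change, and N7-C6 reaches half of its change at 35% of that stretch. At the saddle point itself, C1-N9 and N7-C6 are about equally far along at the transition state.

How many stages does the path pass through? The blind forecast that the path would run in one stage holds: the path runs in one stage.

What do the two bonds look like on the far side of the saddle? At 73% of the stretch of the path in which the bonds change the electronic energy at B3LYP-D3(BJ)/def2-SVP in the gas phase is 9.8 kcal/mol below the minimum at the reactant end of the path, with C1-N9 at 2.26 Å (bond order 0.11), N7-C6 at 2.25 Å (0.12). At 73% of that stretch the path is not yet at its end: the energy there lies 25.2 kcal/mol above the minimum at the product end of the path. The step as a whole comes with a reaction energy in electronic energy between the minima at the two ends of the path at B3LYP-D3(BJ)/def2-SVP in the gas phase that comes to -35.0 kcal/mol.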